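`CC(=O)O/[CH:3]=[CH:7]/[CH:8]=[CH2:2].c1cc(C[CH:4]=[O:5])co1`

The acetoxy group of the diene `CC(=O)O/[CH:3]=[CH:7]/[CH:8]=[CH2:2]` sits on C3, the terminus that is bonded to O5 in the product. In the hydrogen member, the diene `[CH2:2]=[CH:8][CH:7]=[CH2:3]`, the same position carries a hydrogen atom. The partner in both reactions is the aldehyde `c1cc(C[CH:4]=[O:5])co1`, whose carbonyl group supplies C4 and O5. For the acetoxy member the change as drawn is `CC(=O)O/[CH:3]=[CH:7]/[CH:8]=[CH2:2].c1cc(C[CH:4]=[O:5])co1>>CC(=O)O[C@@H:3]1[CH:7]=[CH:8][CH2:2][C@H:4](Cc2ccoc2)[O:5]1`. Two bonds form, C2-C4 and C3-O5. C8-C7 rises to a double bond, while C2-C8, C7-C3 and C4-O5 each drop to a single bond. The product is a six-membered ring with one oxygen atom in it. The varied group stands on an atom that gains a bond.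

The forecaster reasoned that a lone pair on the acetoxy oxygen would push electron density into the diene. That donation should make the diene a better partner for the carbonyl group of the aldehyde. The forecaster expected the strongest donation at C2, and it reasoned that this would reinforce the bond to C4. The forecaster expected the acetoxy member to have the lower barrier, and it guessed a size for the gap between the two.

Unless the sentence names something else, read every energy as electronic energy at ωB97M-V/def2-TZVP on geometries from B3LYP-D3(BJ)/def2-SVP in the gas phase and every barrier as measured from the separated molecules. The blind forecast that the acetoxy member would have the lower barrier holds: the barrier in electronic energy above the separated molecules at ωB97M-V/def2-TZVP//B3LYP-D3(BJ)/def2-SVP in the gas phase for the hydrogen member, 24.7 kcal/mol, is higher than that for the acetoxy member, 19.4 kcal/mol. The barrier in electronic energy above the separated molecules at ωB97M-V/def2-TZVP//B3LYP-D3(BJ)/def2-SVP in the gas phase of the acetoxy member lies 5.3 kcal/mol below that of the hydrogen member. On the size of that gap, the blind forecast of 3.0 kcal/mol for the gap by which the acetoxy member would lie below the other, both barriers taken in electronic energy above the separated molecules at ωB97M-V/def2-TZVP//B3LYP-D3(BJ)/def2-SVP in the gas phase, came out 2.3 kcal/mol too small. Beside these barriers stands a second pair: the barrier in electronic energy above the separated molecules at B3LYP-D3(BJ)/def2-SVP in the gas phase for the acetoxy member, 14.1 kcal/mol, is lower than that for the hydrogen member, 19.2 kcal/mol.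

The reacting atoms at each transition state form a ring of six, endo in shape. Bond orders are Wiberg bond orders in the IAO basis and charges are IAO charges, at B3LYP-D3(BJ)/def2-SVP. The acetoxy group stands on C3. The bond to ask about next is C3-O5. C3-O5 at the transition state of the acetoxy member, 2.11 Å, is longer than that bond at the transition state of the hydrogen member, 2.03 Å. At the other end of the diene lies C2-C4. C2-C4 at the transition state of the acetoxy member, 1.98 Å, is shorter than that bond at the transition state of the hydrogen member, 2.04 Å. Within the acetoxy member, at the transition state of the acetoxy member, C2-C4 is further along than C3-O5. For the step as a whole, the transition state of the acetoxy member is early, and the transition state of the hydrogen member is central.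

The step ends at `CC(=O)O[C@@H]1C=CC[C@H](Cc2ccoc2)O1` for the acetoxy member and `C1=CC[C@@H](Cc2ccoc2)OC1` for the hydrogen member. The reaction energy in electronic energy between the separate, relaxed molecules of the two sides at ωB97M-V/def2-TZVP//B3LYP-D3(BJ)/def2-SVP in the gas phase for the hydrogen member, -28.2 kcal/mol, is higher than that for the acetoxy member, -34.5 kcal/mol.

The charges begin at C3, the atom that bears the group. The charge on C3 at the transition state of the hydrogen member, -0.13 e, is more negative than that at the transition state of the acetoxy member, 0.18 e. The two members are about the same in the charge on C2 and the charge on C4, all at the transition state. The charge on O5 comes next. The charge on O5 at the transition state of the hydrogen member, -0.45 e, is more positive than that at the transition state of the acetoxy member, -0.50 e. Does the barrier go along with the charge on O5 here?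

In this pair the lower barrier in electronic energy above the separated molecules at ωB97M-V/def2-TZVP//B3LYP-D3(BJ)/def2-SVP in the gas phase goes with the more negative charge on O5 at the transition state.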